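At the reactant end of the path, two molecules stand with all their drawn bonds intact, and the step that links them is written `COC(=O)[C:3]#[N+:7][N-:5]C.CS[C:4]#[CH:8]>>COC(=O)[c:3]1[n:7][n:5](C)[c:4](SC)[cH:8]1`. The step drawn here, read from left to right, is a 1,3-dipolar cycloaddition of a nitrile imine to an alkyne. In `COC(=O)[C:3]#[N+:7][N-:5]C`, C3 carries the ester group and is triply bonded to N7, which bears a formal positive charge. N7 is joined to N5, which bears the methyl group and a formal negative charge. In `CS[C:4]#[CH:8]`, a carbon-carbon triple bond links C4, which carries the methylthio group, to C8, which carries a hydrogen.

The drawn product, `COC(=O)[c:3]1[n:7][n:5](C)[c:4](SC)[cH:8]1`, is a ring of five atoms, met in the sequence C3, N7, N5, C4, C8. C3 still carries the ester group, N5 the methyl group and C4 the methylthio group, and C8 keeps its hydrogen. Two bonds form to close this ring: C3 joins C8, and N5 joins C4. Each of these new bonds links one molecule to the other. The bonds C3-N7, N7-N5 and C8-C4 are present in the drawing at both ends and lie inside the ring as well.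

Where on the path does the transition state lie? The transition state is reached at 18% of the stretch of the path in which the bonds change. Here the level is B3LYP-D3(BJ)/def2-SVP in the gas phase, energies are told in electronic energy and a barrier is measured from the complex of the two partners, save where something else is named. The bond orders are of Wiberg's kind, in the IAO basis.

How high does the calculation put the barrier? It comes out as a barrier of 11.2 kcal/mol in electronic energy above the complex of the two partners at B3LYP-D3(BJ)/def2-SVP in the gas phase. Beside it stands a barrier of 13.0 kcal/mol in electronic energy above the complex of the two partners at ωB97M-V/def2-TZVP//B3LYP-D3(BJ)/def2-SVP in the gas phase. Judged by C3-C8 and N5-C4, what is the position of the transition state? The two forming bonds have made 14% of their change in bond order at the transition state, on average: by that measure (under 40% early, over 60% late) it is early; where it lies on the way, in per cent of the stretch, is another measure.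

The atoms to watch are C3 with C8 and N5 with C4: the point at 18% of the stretch of the path in which the bonds change has an electronic energy at B3LYP-D3(BJ)/def2-SVP in the gas phase of 11.2 kcal/mol above the complex of the two partners, with 2.27 Å for C3-C8 (bond order 0.22), 2.57 Å for N5-C4 (0.13).

Do C3-C8 and N5-C4 change together or one after the other? Along the path C3-C8 changes before N5-C4. Where along the stretch does each of C3-C8 and N5-C4 reach the midpoint of its change? C3-C8 is half changed at 40% of the stretch of the path in which the bonds change, and N5-C4 is half changed at 61% of that stretch.

Turning again to C3-C8 and N5-C4, the point at 74% of the stretch of the path in which the bonds change has an electronic energy at B3LYP-D3(BJ)/def2-SVP in the gas phase of 40.1 kcal/mol below the complex of the two partners, with 1.51 Å for C3-C8 (bond order 1.08), 1.93 Å for N5-C4 (0.78). At 74% of that stretch the path is not yet at its end: the energy there lies 63.5 kcal/mol above the minimum at the product end of the path. The calculation gives a reaction energy of -103.6 kcal/mol in electronic energy between the minima at the two ends of the path at B3LYP-D3(BJ)/def2-SVP in the gas phase.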